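The question is how high the barrier of this step is and how long its two drawn bond changes stretch at the transition state: `c1c(-c2[c:6]([O:1][C:7]([CH:8]=[CH2:9])(C)C)[cH:3][c:5](O)c3c(=O)cc(oc23)-c2ccccc2)cncc1>>c1(-c2cc(c3c(o2)=C(c2cccnc2)[C:6]([C@@H:3]([CH2:9][CH:8]=[C:7](C)C)[C:5]=3O)=[O:1])=O)ccccc1`.

The forecaster could see the two structures, the bonds that change, the level, the medium and what was asked; it could see no number of the calculation. As drawn, the step is a Claisen rearrangement of an allyl aryl ether.

In the reactant O1 joins ring carbon C6 to C7, and C7 carries two methyl groups and the C8-C9 double bond. C3 is the ring carbon beside C6 that bears a hydrogen, and C5 on its other side bears a hydroxyl group. In the product C9 is bonded to C3, while C7 and O1 are no longer bonded. As drawn, C9-C3 forms and C7-O1 breaks. C9-C8 drops to a single bond, and C8-C7 becomes a double bond. O1-C6 becomes double, and C6-C3 and C3-C5 drop to single bonds.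

The forecaster reasoned that the two methyl groups on C7 would lower the barrier noticeably. It thought that they should weaken the bond to O1 and stabilise cationic or radical character at C7. It expected the new alkene between C7 and C8 to add driving force. The forecaster argued that the fused electron-poor ring should make the aryloxy fragment a better leaving partner. It expected the hydroxyl group on C5 to add electron density at C3 and to help a little. The forecaster assumed that the fused pyranone would partly offset what the ring would give up. The tertiary centre should make the transition state dissociative, close to an aryloxy and allyl pair. The forecaster expected C7-O1 to be stretched beyond the unsubstituted case. It expected C9-C3 to be long as well, since forming it should be less advanced than breaking C7-O1.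

The neural network potential OrbMol v2 yielded the structures and energies. Values are gas-phase electronic energy, measured from the minimum on the reactant side, except where stated.

For the energy balance of the step, the calculation gives a 3.1 kcal/mol reaction energy between the path's two minima. The step itself has a 29.0 kcal/mol barrier. The blind guess of 29.0 kcal/mol for the barrier is exactly the calculated value. The path began from a single starting conformer.

Now the bonds at the transition state. The bond orders are Wiberg values, computed with GFN2-xTB. The two bonds drawn as breaking and forming show a C7-O1 bond order of 0.25 at the saddle point and a C9-C3 bond order of 0.30. Around the ring, the computation finds an O1-C6 bond order of 1.45, a C6-C3 bond order of 1.18 and a C3-C5 bond order of 1.26. The three-carbon unit carries a C8-C7 bond order of 1.38 and a C9-C8 bond order of 1.52.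

The lengths come next, beginning with the bond to oxygen. The optimised structures have a C7-O1 length of 1.46 Å in the path's first minimum and C7-O1 at 2.14 Å at the saddle point. The guess of 2.40 Å for C7-O1 is 0.26 Å longer than the calculated value.

For the new carbon-carbon bond, the computed structures give C9-C3 of length 1.57 Å at the product end of the path and C9-C3 at 2.23 Å at the saddle. The guess of 2.50 Å for C9-C3 is 0.27 Å longer than the calculated value. The potential was fitted to ωB97M-V/def2-TZVPD. A correction fitted to DFT on steps of this kind lowered the energy of the saddle point by three tenths of a kcal/mol.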